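`CC(C)(C)[C:8](=[CH2:7])[CH2:6][Se@@:1](C)=[O:2]`

Five reacting atoms make up the ring at the saddle point, Se1, O2, C7, C8 and C6, and the step as drawn is `CC(C)(C)[C:8](=[CH2:7])[CH2:6][Se@@:1](C)=[O:2]>>CC(C)(C)[C:8]([CH2:7][O:2][Se:1]C)=[CH2:6]`. As drawn, from left to right, this step is a [2,3]-sigmatropic rearrangement of an allylic sulfoxide or selenoxide (the Mislow-Evans type).

Start with the reactant, `[CH2:7]=[C:8]([CH2:6][Se@@:1](C)=[O:2])C(C)(C)C`, one neutral molecule with no formal charges drawn. Selenium is the centre to look at: Se1 carries a methyl group, the oxygen O2 on a double bond, and the methylene carbon C6. The drawing puts its stereo mark on Se1, so selenium is the stereocentre here. C6 is bonded to C8, and C8 holds the alkene, a double bond to the terminal methylene C7. C8 also carries a tert-butyl group, so it has no hydrogen of its own, while C6 and C7 have two hydrogens each. The methyl group on Se1 and the tert-butyl group on C8 keep all their bonds in this step.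

Now the bonds, five of them: one forms, one breaks, three change order. C7-O2 forms, joining the oxygen to the terminal alkene carbon. C6-Se1 breaks, which takes selenium off the carbon chain. Se1-O2 drops to a single bond. C7-C8 drops to a single bond as well. C8-C6 rises to a double bond. Every hydrogen stays on its carbon, and the three carbons C6, C8 and C7 stay linked in one chain.

What is new in the product, `[CH2:6]=[C:8]([CH2:7][O:2][Se:1]C)C(C)(C)C`: O2 now bridges Se1 and C7, selenium bears the methyl group and O2 and carries no stereo mark, and C6 is the terminal methylene of the alkene on C8.

Both barriers count from the reactant at its lowest located minimum, at B3LYP-D3(BJ)/def2-SVP in the gas phase, with geometries and harmonic frequencies of that level; in this class one molecule passes through the saddle point. The energy that vibrations keep at absolute zero, the zero-point energy, differs between starting point and saddle point: that difference is added. The barrier goes from 9.2 kcal/mol in electronic energy to 8.5 kcal/mol with zero-point energy: by -0.7 kcal/mol. 114 reactions counted for the class: a median correction of -0.7 kcal/mol, four in five between -1.0 kcal/mol and -0.5 kcal/mol. Taking 0.7 kcal/mol off the electronic barrier of each of these reactions gave the one with zero-point energy to within 0.3 kcal/mol in at least four cases in five: the margin to keep. 9.2 kcal/mol less 0.7 kcal/mol leaves 8.5 kcal/mol; computed: 8.5 kcal/mol; the gap, 0.0 kcal/mol, lies inside the margin.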